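What does the drawing settle before any energy is asked for? It shows `N#CC[C:6]#[N+:8][S-:7].C/[CH:9]=[N:1]/C>>C[C@@H:9]1[C:6](CC#N)=[N:8][S:7][N:1]1C`. On the left, C6 carries a methylene group that bears a cyano group, and it is triple-bonded to N8, which has a formal positive charge; beside N8 stands S7, with a formal negative charge. In the partner, C9 carries a methyl group and a hydrogen, and N1, doubly bonded to C9, carries a methyl group. The new bonds are C6-C9 and S7-N1. Joined up, C9, C6, N8, S7 and N1 make a five-membered ring, with the methyl groups on C9 and N1 and the cyano-bearing methylene group on C6. C9-N1 drops to a single bond, and C6-N8 is drawn double in the product.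

As drawn, from left to right, this step is a 1,3-dipolar cycloaddition of a nitrile sulfide to an imine. This way round is computed here as a rival to the other one; whether partners of these two kinds take it in an experiment is not said here.

What has to be known now? How high is the barrier for this step, and how far does that number differ from one level to another? What reaction energy stands beside each barrier? The saddle point and the minima on both sides were optimised at B3LYP-D3(BJ)/def2-SVP, and every other level here is a single point on those geometries. One convention comes ahead of any number: barriers are counted from the separated molecules; unless something else is named they are given in electronic energy, in the gas phase, at B3LYP-D3(BJ)/def2-SVP.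

The reference figure is a barrier of 9.0 kcal/mol in electronic energy above the separated molecules at B3LYP-D3(BJ)/def2-SVP in the gas phase. What does another basis set give on those geometries? The calculation arrives at a barrier of 9.3 kcal/mol in electronic energy above the separated molecules at B3LYP-D3(BJ)/6-31G(d)//B3LYP-D3(BJ)/def2-SVP in the gas phase. A third basis set brings a barrier of 11.5 kcal/mol in electronic energy above the separated molecules at B3LYP-D3(BJ)/def2-TZVP//B3LYP-D3(BJ)/def2-SVP in the gas phase. And a sceptic asks about other functionals too. The second one yields a barrier of 10.5 kcal/mol in electronic energy above the separated molecules at PBE0-D3(BJ)/def2-TZVP//B3LYP-D3(BJ)/def2-SVP in the gas phase. The third yields a barrier of 14.0 kcal/mol in electronic energy above the separated molecules at M06-2X/6-31G(d)//B3LYP-D3(BJ)/def2-SVP in the gas phase. The fourth yields a barrier of 14.1 kcal/mol in electronic energy above the separated molecules at ωB97M-V/def2-TZVP//B3LYP-D3(BJ)/def2-SVP in the gas phase.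

What about the far end of the path? Beside the reference barrier stands a reaction energy in electronic energy between the separate, relaxed molecules of the two sides at B3LYP-D3(BJ)/def2-SVP in the gas phase that comes to -34.1 kcal/mol. Another basis set brings a reaction energy in electronic energy between the separate, relaxed molecules of the two sides at B3LYP-D3(BJ)/6-31G(d)//B3LYP-D3(BJ)/def2-SVP in the gas phase that comes to -34.3 kcal/mol. The third has a reaction energy in electronic energy between the separate, relaxed molecules of the two sides at B3LYP-D3(BJ)/def2-TZVP//B3LYP-D3(BJ)/def2-SVP in the gas phase that comes to -32.7 kcal/mol. The second functional yields a reaction energy in electronic energy between the separate, relaxed molecules of the two sides at PBE0-D3(BJ)/def2-TZVP//B3LYP-D3(BJ)/def2-SVP in the gas phase that comes to -42.7 kcal/mol. The third functional yields a reaction energy in electronic energy between the separate, relaxed molecules of the two sides at M06-2X/6-31G(d)//B3LYP-D3(BJ)/def2-SVP in the gas phase that comes to -39.5 kcal/mol. The fourth yields a reaction energy in electronic energy between the separate, relaxed molecules of the two sides at ωB97M-V/def2-TZVP//B3LYP-D3(BJ)/def2-SVP in the gas phase that comes to -43.9 kcal/mol.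

How wide is each gap to the barrier at the geometry's own level? Take the basis sets in turn: going from B3LYP-D3(BJ)/def2-SVP to B3LYP-D3(BJ)/6-31G(d)//B3LYP-D3(BJ)/def2-SVP, in electronic energy in the gas phase, moves the barrier, counted from the separated molecules, by 0.3 kcal/mol, which counts as about the same. For the third basis set, going from B3LYP-D3(BJ)/def2-SVP to B3LYP-D3(BJ)/def2-TZVP//B3LYP-D3(BJ)/def2-SVP, in electronic energy in the gas phase, raises the barrier, counted from the separated molecules, by 2.5 kcal/mol. Among the other functionals, going from B3LYP-D3(BJ)/def2-SVP to PBE0-D3(BJ)/def2-TZVP//B3LYP-D3(BJ)/def2-SVP, in electronic energy in the gas phase, raises the barrier, counted from the separated molecules, by 1.5 kcal/mol. Next, going from B3LYP-D3(BJ)/def2-SVP to M06-2X/6-31G(d)//B3LYP-D3(BJ)/def2-SVP, in electronic energy in the gas phase, raises the barrier, counted from the separated molecules, by 5.0 kcal/mol. And lastly, going from B3LYP-D3(BJ)/def2-SVP to ωB97M-V/def2-TZVP//B3LYP-D3(BJ)/def2-SVP, in electronic energy in the gas phase, raises the barrier, counted from the separated molecules, by 5.1 kcal/mol.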